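Begin with the drawing and take nothing else on trust: `O=c1o[cH:5][cH:10][cH:2][cH:3]1.C[N:1](C)/[CH:9]=[CH:8]/C=O>>C[N:1](C)[C@H:9]1[C@H:5]2OC(=O)[C@H:3]([CH:2]=[CH:10]2)[C@@H:8]1C=O`. In the ring of `O=c1[cH:3][cH:2][cH:10][cH:5]o1`, C3 is bonded to the carbonyl carbon of the lactone, and C5 is bonded to the ring oxygen. In `C[N:1](C)/[CH:9]=[CH:8]/C=O`, C9 carries the dimethylamino group through N1, and C8 carries the formyl group. Two bonds form, C3-C8 and C5-C9. C2-C10 rises to a double bond, while C3-C2, C10-C5 and C8-C9 drop to single bonds.

As drawn, from left to right, this step is a Diels-Alder reaction of a 2-pyrone with an alkene.

What might those groups do? The forecaster reasoned that the nitrogen on C9 would push electron density onto C8 while the formyl group would pull it away. The forecaster concluded that C8 would be the nucleophilic carbon and that C9 could bear positive charge as an iminium. It reasoned that C3 could accept charge as an enolate, and so mistook C3 for the electrophilic end of the pyrone's diene; that end is C5, and attack on C3 gives no enolate. On that mistaken premise, the best match would be attack of C8 on C3, and C5-C9 should trail behind C3-C8. The forecaster argued that this lag would be large enough to split the path into two stages. It judged that the transition state should be central in overall progress. It thought that the alkene would be no fast partner, and it guessed a barrier on that account.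

Now the calculation has the word. Energies are given in electronic energy at B3LYP-D3(BJ)/def2-SVP in the gas phase, unless something else is named, and a barrier is counted from the complex of the two partners. By bond order is meant the Wiberg bond order in the IAO basis, by charge the IAO charge.

What separates C3 from C8, and C5 from C9, low on the climb? At 4% of the stretch of the path in which the bonds change the electronic energy at B3LYP-D3(BJ)/def2-SVP in the gas phase is 15.1 kcal/mol above the complex of the two partners, with C3-C8 at 2.60 Å (bond order 0.06), C5-C9 at 2.60 Å (0.06).

Where does the transition state lie? The transition state lies at 55% of the stretch of the path in which the bonds change. The blind forecast that the transition state would be central holds: judged by how far the bond changes have come at the transition state, 49% on average (under 40% early, over 60% late), the transition state is central; the per cent of the stretch says where it lies on the way, which is another measure.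

How high is it? The calculation gives a barrier of 35.5 kcal/mol in electronic energy above the complex of the two partners at ωB97M-V/def2-TZVP//B3LYP-D3(BJ)/def2-SVP in the gas phase. Along the path itself it arrives at a barrier of 35.2 kcal/mol in electronic energy above the complex of the two partners at B3LYP-D3(BJ)/def2-SVP in the gas phase. The blind forecast of 19.0 kcal/mol for the barrier in electronic energy above the complex of the two partners at B3LYP-D3(BJ)/def2-SVP in the gas phase was 16.2 kcal/mol too low.

Do C3-C8 and C5-C9 really keep pace at that saddle point? At the transition state, C5-C9 and C3-C8 are about equally far along. C3-C8 reaches half of its change at 56% of the stretch of the path in which the bonds change, and C5-C9 reaches half of its change at 56% of that stretch. On the sequence, the blind forecast that C3-C8 would change before C5-C9 along the path stays open: the calculation does not settle it.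

What separates C3 from C8, and C5 from C9, near the close of the stretch? At 98% of the stretch of the path in which the bonds change the electronic energy at B3LYP-D3(BJ)/def2-SVP in the gas phase is 11.8 kcal/mol above the complex of the two partners, with C3-C8 at 1.70 Å (bond order 0.86), C5-C9 at 1.62 Å (0.90). The point at 98% of that stretch is not the path's end: its energy stands 6.9 kcal/mol above the minimum at the product end of the path. The step has a 4.9 kcal/mol reaction energy in electronic energy between the minima at the two ends of the path at B3LYP-D3(BJ)/def2-SVP in the gas phase.

And how many stages does the path have? The blind forecast that the path would run in two stages does not hold: the path runs in one stage. B3LYP-D3(BJ)/def2-SVP puts this step's reaction energy too high: on the same geometries ωB97M-V/def2-TZVP gives -5.7 kcal/mol. In electronic energy the step is therefore downhill, not uphill.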